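`CC(C)c1ccc(-[c:3]2[n:5][s:4][c:1](=O)[o:8]2)cc1`

I start with what is drawn. C3 carries a benzene ring, and that ring has an isopropyl group para to C3. C1 carries a carbonyl oxygen. N5 sits next to C3, S4 sits next to N5, and O8 bridges C1 and C3. The ring of the reactant has five members. Here is the step: `CC(C)c1ccc(-[c:3]2[n:5][s:4][c:1](=O)[o:8]2)cc1>>CC(C)c1ccc([C:3]#[N+:5][S-:4])cc1.O=[C:1]=[O:8]`. The step drawn here, read from left to right, is a loss of carbon dioxide from a 1,3,4-oxathiazol-2-one to a nitrile sulfide. I read the changes off the two sides. C3-O8 breaks. S4-C1 breaks. C1-O8 rises to a double bond, and C1 leaves with O8 as carbon dioxide. On the right, C3 and N5 share a triple bond. N5 bears a formal positive charge and S4 a formal negative one.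

Now, what should I expect? The forecaster reasoned that S4-C1 would be the weaker bond. It reasoned that S4-C1 would stretch first and that C3-O8 would lag. The forecaster expected the nitrile sulfide to be a high-energy species, so the transition state should lie past the midpoint. The forecaster expected no intermediate, and both breaks should come in one stage. The forecaster reasoned from the heat such a fragmentation should need and guessed a figure for the barrier.

I take those expectations along and walk the path. The energy scale comes first: what follows is electronic energy at B3LYP-D3(BJ)/def2-SVP in the gas phase wherever nothing else is named, with each barrier counted from the minimum at the reactant end of the path. For the bonds I need one convention: the bond orders are of Wiberg's kind, in the IAO basis. Now C3-O8 and S4-C1: at 25% of the stretch of the path in which the bonds change the electronic energy at B3LYP-D3(BJ)/def2-SVP in the gas phase is 25.0 kcal/mol above the minimum at the reactant end of the path, with C3-O8 at 1.77 Å (bond order 0.63), S4-C1 at 2.00 Å (0.79).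

Where does the transition state lie? The transition state lies at 48% of the stretch of the path in which the bonds change. The blind forecast that the transition state would be late holds: judged by how far the bond changes have come, the transition state is late. How high is that point? I get a barrier in electronic energy above the minimum at the reactant end of the path at B3LYP-D3(BJ)/def2-SVP in the gas phase that comes to 33.5 kcal/mol. Beside it stands a barrier in electronic energy above the minimum at the reactant end of the path at ωB97M-V/def2-TZVP//B3LYP-D3(BJ)/def2-SVP in the gas phase that comes to 41.0 kcal/mol. Turning to the figure itself, the blind forecast of 35.0 kcal/mol for the barrier in electronic energy above the minimum at the reactant end of the path at B3LYP-D3(BJ)/def2-SVP in the gas phase came out 1.5 kcal/mol too high, which counts as a hit.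

I settle that and move to the next question. Do C3-O8 and S4-C1 change together or one after the other? The blind forecast that S4-C1 would change before C3-O8 along the path does not hold: along the path C3-O8 changes before S4-C1. I pin that down with two positions. C3-O8 is half changed at 32% of the stretch of the path in which the bonds change, and S4-C1 is half changed at 48% of that stretch.

How many stages does the path have? The blind forecast that the path would run in one stage holds: the path runs in one stage.

I go on along the path. I return to C3-O8 and S4-C1: at 98% of the stretch of the path in which the bonds change the electronic energy at B3LYP-D3(BJ)/def2-SVP in the gas phase is 19.1 kcal/mol above the minimum at the reactant end of the path, with C3-O8 at 2.49 Å (bond order 0.02), S4-C1 at 2.71 Å (0.11). The point at 98% of that stretch is not the path's end: its energy stands 10.6 kcal/mol above the minimum at the product end of the path. The calculation gives an 8.5 kcal/mol reaction energy in electronic energy between the minima at the two ends of the path at B3LYP-D3(BJ)/def2-SVP in the gas phase.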